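Take a look at what sits on and next to the reacting atoms in this reaction: `[H]/N=[C:5](/C)[N@@H+:1](C=C)[O-:2]>>[H]/N=[C:5](/C)[O:2][NH:1]C=C`. In this step, as in every member of its class, a carbon-oxygen bond forms and a carbon-nitrogen bond breaks; the members are steps that start from one molecule, all from a public data set and recomputed here. The class takes in which changing bonds share an atom and leaves out all else in a structure; in size the members go up to 10 non-hydrogen atoms.

What do you see at N1 in the reactant? Four neighbours: a hydrogen, a vinyl group, O2 and C5, and N1 carries a formal positive charge. And O2? Its only neighbour is N1, and it carries a formal negative charge, which leaves the molecule neutral overall. What about C5? It bears a methyl group, a single bond to N1 and a double bond to a nitrogen that holds a hydrogen. Which bonds change? Two of them: C5-O2 forms, and N1-C5 breaks. O2 and C5 are both bonded to N1 in the reactant, so the new bond forms between two neighbours of N1. What is new in the product? The C5-O2 bond: O2 now bears C5 and N1, N1 bears its hydrogen, its vinyl group and O2, and neither atom carries a formal charge.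

In this class one molecule passes through the saddle point; its barriers here are measured from the minimum at the reactant end of the path, at B3LYP-D3(BJ)/def2-SVP, gas phase, on that level's own geometries and harmonic frequencies. A barrier with zero-point energy is the electronic barrier plus the change in the energy that vibrations retain at absolute zero. The electronic barrier of this step, 16.5 kcal/mol, becomes 15.2 kcal/mol with zero-point energy: the correction amounts to -1.3 kcal/mol. Four in five of 137 counted steps of the class show a correction from -2.7 kcal/mol to -0.9 kcal/mol, median -2.1 kcal/mol; this step's correction lies inside that range. To estimate a further step of this class, take 2.1 kcal/mol off its electronic barrier and expect to be within 1.2 kcal/mol, as for at least four in five counted steps. 16.5 kcal/mol less 2.1 kcal/mol leaves 14.4 kcal/mol; computed: 15.2 kcal/mol; the gap, 0.8 kcal/mol, lies inside the margin.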